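Which groups sit on or next to the reacting atoms in `O=[C:2]1[CH2:4]/[C:1](=C/c2ncco2)[O:9]1>>O=[C:2]=[O:9].C(c1ncco1)=[C:1]=[CH2:4]`? The step drawn here, read from left to right, is a loss of carbon dioxide from a 4-alkylidene beta-lactone to an allene.

What is the reactant? The molecule `O=[C:2]1[CH2:4]/[C:1](=C/c2ncco2)[O:9]1` is built on a four-membered ring of C1, C4, C2 and O9. C2 is a carbonyl carbon: it carries an oxygen outside the ring and is bonded to the ring oxygen O9, so the ring holds an ester group. C4 is a methylene carbon and links C2 to C1. C1 bears O9, C4 and a double bond out of the ring, to a carbon with one hydrogen. That carbon carries an oxazole ring, attached through the ring carbon that stands between its nitrogen and its oxygen.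

Which bonds change? Two bonds of the four-membered ring break: C4-C2 and O9-C1. The other two ring bonds remain, and each rises to a double bond: C4-C1 and C2-O9. The ring atoms therefore part into two pairs, C2 with O9 and C4 with C1. The double bond from C1 to the carbon that bears the oxazole ring stays as drawn, and no bond of the oxazole ring stands among those that change.

What comes out? One product, `O=[C:2]=[O:9]`, is carbon dioxide, in which C2 now bears a double bond to each of its two oxygens. The other, `[CH2:4]=[C:1]=Cc1ncco1`, is the allene: C1 now bears a double bond to each of its two carbon neighbours, with C4 as the methylene end and the oxazole ring on the opposite end.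

Barriers from the reactant at its lowest located minimum, in electronic energy, in the gas phase, on geometries optimised at B3LYP-D3(BJ)/def2-SVP. This step's barrier is 51.7 kcal/mol at B3LYP-D3(BJ)/def2-SVP and 55.7 kcal/mol at ωB97M-V/def2-TZVP: it moves by +4.0 kcal/mol. For that change the class's median is +3.8 kcal/mol over 39 steps computed alike; eight of ten lie between +3.2 kcal/mol and +4.4 kcal/mol; this step lies inside that span. Add the class's median to a barrier at B3LYP-D3(BJ)/def2-SVP: in eight of ten or more of these steps the sum lay within 0.6 kcal/mol of the barrier at ωB97M-V/def2-TZVP; on a next step of the class allow for as much. For this step too the sum came within the allowance: 55.5 kcal/mol, 0.2 kcal/mol from its barrier at ωB97M-V/def2-TZVP; taken as it is, the barrier at B3LYP-D3(BJ)/def2-SVP misses that at ωB97M-V/def2-TZVP by 4.0 kcal/mol; this step is itself among the 39 steps counted.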